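The step is drawn as `[cH:11]1[cH:10][n:3][n:9][cH:5][n:6]1.C[Se][CH:8]=[CH2:2]>>C[Se][C@H:8]1[C@H:10]2[CH:11]=[N:6][C@H:5]([N:9]=[N:3]2)[CH2:2]1`. The six-membered ring of `[cH:11]1[cH:10][n:3][n:9][cH:5][n:6]1` holds three nitrogen atoms, N3, N9 and N6. Of its two reacting carbons, C5 stands between N9 and N6, with a nitrogen on each side, while C10 has N3 on one side and C11 on the other; each of the two carries one hydrogen. In `[CH2:2]=[CH:8][Se]C` the methylseleno group stands on C8, and C2 is a methylene end.

The step drawn here, read from left to right, is a Diels-Alder reaction of an azine with an alkene.

Two bonds form: C10-C8 forms at the carbon that bears selenium, and C5-C2 forms at the methylene end. C8-C2 drops to a single bond, while N3-N9 and C11-N6 rise to double bonds. In the product C10 and C5 are joined by three bridges: the nitrogen pair N3 and N9, the pair C11 and N6, and the carbon pair C8 and C2. This discussion concerns that pairing of atoms as drawn, and no other.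

The drawing alone gives no energy. The saddle point and the minima on both sides were optimised at B3LYP-D3(BJ)/def2-SVP, and each further level taken up here is a single point on those geometries. How high does the saddle point stand at the level of the geometry, and what is the reaction energy? What does each further level give for the same two quantities, and by how much does its barrier differ?

The level is B3LYP-D3(BJ)/def2-SVP in the gas phase and the energies are given in electronic energy, unless something else is named; a barrier is counted from the separated molecules. For this pairing the calculation finds a barrier of 15.9 kcal/mol in electronic energy above the separated molecules at B3LYP-D3(BJ)/def2-SVP in the gas phase. The two sides of the step are separated by a reaction energy in electronic energy between the separate, relaxed molecules of the two sides at B3LYP-D3(BJ)/def2-SVP in the gas phase that comes to -15.0 kcal/mol.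

The basis set comes next: the functional of the geometry's level stays, and the basis set is exchanged. The step here has a barrier of 19.6 kcal/mol in electronic energy above the separated molecules at B3LYP-D3(BJ)/def2-TZVP//B3LYP-D3(BJ)/def2-SVP in the gas phase. Its two sides now show a reaction energy in electronic energy between the separate, relaxed molecules of the two sides at B3LYP-D3(BJ)/def2-TZVP//B3LYP-D3(BJ)/def2-SVP in the gas phase that comes to -10.0 kcal/mol. For the saddle point itself, going from B3LYP-D3(BJ)/def2-SVP to B3LYP-D3(BJ)/def2-TZVP//B3LYP-D3(BJ)/def2-SVP, in electronic energy in the gas phase, raises the barrier, counted from the separated molecules, by 3.8 kcal/mol.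

Two further functionals remain, each with that same basis set. One of them assigns the step a barrier of 15.0 kcal/mol in electronic energy above the separated molecules at PBE0-D3(BJ)/def2-TZVP//B3LYP-D3(BJ)/def2-SVP in the gas phase. For the overall reaction it has a reaction energy in electronic energy between the separate, relaxed molecules of the two sides at PBE0-D3(BJ)/def2-TZVP//B3LYP-D3(BJ)/def2-SVP in the gas phase that comes to -20.4 kcal/mol. Going from B3LYP-D3(BJ)/def2-SVP to PBE0-D3(BJ)/def2-TZVP//B3LYP-D3(BJ)/def2-SVP, in electronic energy in the gas phase, moves the barrier, counted from the separated molecules, by 0.9 kcal/mol, which counts as about the same.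

The remaining level stands again on the same geometries. The saddle point here carries a barrier of 22.5 kcal/mol in electronic energy above the separated molecules at ωB97X-D/def2-TZVP//B3LYP-D3(BJ)/def2-SVP in the gas phase. The two sides of the step come with a reaction energy in electronic energy between the separate, relaxed molecules of the two sides at ωB97X-D/def2-TZVP//B3LYP-D3(BJ)/def2-SVP in the gas phase that comes to -15.4 kcal/mol. Going from B3LYP-D3(BJ)/def2-SVP to ωB97X-D/def2-TZVP//B3LYP-D3(BJ)/def2-SVP, in electronic energy in the gas phase, raises the barrier, counted from the separated molecules, by 6.6 kcal/mol.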